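What can be read off the drawn structures before any energy is asked for? One reactant, `[CH:1]#[N+:9][NH-:7]`, is a chain of three heavy atoms: C1 carries a hydrogen and is drawn with a triple bond to N9, N9 carries the formal positive charge, and N7 at the other end carries a hydrogen and the formal negative charge. The other reactant, `C[C:5]#[C:2]C=O`, is an alkyne. Its carbon C5 bears a methyl group and its carbon C2 bears an aldehyde group. The product, `C[c:5]1[nH:7][n:9][cH:1][c:2]1C=O`, is a ring of five atoms in which the methyl group is still on C5 and the aldehyde group still on C2.

Which bonds have to change to get there? C1-C2 forms and N7-C5 forms, so two new bonds join the ends of the three-atom chain to the two alkyne carbons. At the saddle point the reacting atoms form a ring of five atoms. The pairing is fixed by the drawing: the carbon end of the chain meets the carbon next to the aldehyde group, and the nitrogen end meets the carbon next to the methyl group.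

Where was this saddle point located? Its geometry, and those of the minima on both sides, were optimised at B3LYP-D3(BJ)/def2-SVP in the gas phase; every other level met below is a single point on those geometries. Before any energy is quoted a sceptic wants the convention: energies are given in electronic energy at B3LYP-D3(BJ)/def2-SVP in the gas phase, unless something else is named, and a barrier is counted from the separated molecules.

How much does the height of the barrier depend on the level that is named with it? Does each change of level shift it the same way, and by how much? Take the levels one at a time, beginning with the one that keeps the name of the exchange-correlation part. Here in electronic energy in the gas phase, the change from B3LYP-D3(BJ)/def2-SVP to B3LYP/6-31G(d)//B3LYP-D3(BJ)/def2-SVP raises the barrier, counted from the separated molecules, by 4.2 kcal/mol. For the next level, in electronic energy in the gas phase, the change from B3LYP-D3(BJ)/def2-SVP to PBE0-D3(BJ)/def2-SVP//B3LYP-D3(BJ)/def2-SVP moves the barrier, counted from the separated molecules, by 0.8 kcal/mol, which counts as about the same. For the remaining one, in electronic energy in the gas phase, the change from B3LYP-D3(BJ)/def2-SVP to ωB97X-D/def2-SVP//B3LYP-D3(BJ)/def2-SVP raises the barrier, counted from the separated molecules, by 2.6 kcal/mol.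

What are the barriers themselves, in the same order? The starting value is a barrier of 4.0 kcal/mol in electronic energy above the separated molecules at B3LYP-D3(BJ)/def2-SVP in the gas phase. The single point with the other basis set yields a barrier of 8.2 kcal/mol in electronic energy above the separated molecules at B3LYP/6-31G(d)//B3LYP-D3(BJ)/def2-SVP in the gas phase. Next comes a barrier of 3.3 kcal/mol in electronic energy above the separated molecules at PBE0-D3(BJ)/def2-SVP//B3LYP-D3(BJ)/def2-SVP in the gas phase. The list closes with a barrier of 6.6 kcal/mol in electronic energy above the separated molecules at ωB97X-D/def2-SVP//B3LYP-D3(BJ)/def2-SVP in the gas phase.

And what does the ring closure release, level by level? At the geometry's own level the calculation finds a reaction energy in electronic energy between the separate, relaxed molecules of the two sides at B3LYP-D3(BJ)/def2-SVP in the gas phase that comes to -115.3 kcal/mol. Then there is a reaction energy in electronic energy between the separate, relaxed molecules of the two sides at B3LYP/6-31G(d)//B3LYP-D3(BJ)/def2-SVP in the gas phase that comes to -109.9 kcal/mol. After it stands a reaction energy in electronic energy between the separate, relaxed molecules of the two sides at PBE0-D3(BJ)/def2-SVP//B3LYP-D3(BJ)/def2-SVP in the gas phase that comes to -126.1 kcal/mol. The remaining entry is a reaction energy in electronic energy between the separate, relaxed molecules of the two sides at ωB97X-D/def2-SVP//B3LYP-D3(BJ)/def2-SVP in the gas phase that comes to -123.9 kcal/mol. Outside that comparison, ωB97M-V/def2-TZVP, which benchmarks usually find more accurate, gives this step a reaction energy of -116.8 kcal/mol on the same geometries.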